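`CC[N+:1](=[CH2:4])[O-:7].CC[C:5]#[C:6]C(C)=O`

Notes for later on this one. Bonds to make: C4-C5 and O7-C6. The step as drawn is `CC[N+:1](=[CH2:4])[O-:7].CC[C:5]#[C:6]C(C)=O>>CC[N:1]1[CH2:4][C:5](CC)=[C:6](C(C)=O)[O:7]1`. The step drawn here, read from left to right, is a 1,3-dipolar cycloaddition of a nitrone to an alkyne. On the left, `[CH2:4]=[N+:1]([O-:7])CC` carries an ethyl group on N1, a positive formal charge on N1 and a negative one on O7, with C4 as a methylene end double-bonded to N1. The partner `CC[C:5]#[C:6]C(C)=O` has its triple bond between C5 and C6, an ethyl group on C5 and an acetyl group on C6. On the right stands `CC[C:5]1=[C:6](C(C)=O)[O:7][N:1](CC)[CH2:4]1`, which holds a five-membered ring. The ring runs N1, C4, C5, C6, O7 and back to N1. C4-N1 drops to a single bond. C5-C6 is drawn as a double bond in that ring, with C5 bearing the ethyl group and C4, and C6 bearing the acetyl group and O7. The ring carries no formal charges. Open items along the path: the place of the transition state, its height, and the order in which C4-C5 and O7-C6 change.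

Conventions: what follows is electronic energy at B3LYP-D3(BJ)/def2-SVP in the gas phase, with each barrier counted from the complex of the two partners, wherever nothing else is named. Also, the bond orders are of Wiberg's kind, in the IAO basis.

Start the walk along the path with C4-C5 and O7-C6: 24% into the stretch of the path in which the bonds change, the electronic energy at B3LYP-D3(BJ)/def2-SVP in the gas phase stands at 10.8 kcal/mol above the complex of the two partners; C4-C5 is 2.24 Å long (bond order 0.24), O7-C6 is 2.40 Å long (0.13).

Where does the transition state lie on that stretch? The transition state is reached at 36% of the stretch of the path in which the bonds change. How far have the bond changes come there? Judged by how far the bond changes have come at the transition state, 32% on average (under 40% early, over 60% late), the transition state is early; the per cent of the stretch says where it lies on the way, which is another measure. How high does that saddle point stand? The calculation gives a 12.4 kcal/mol barrier in electronic energy above the complex of the two partners at B3LYP-D3(BJ)/def2-SVP in the gas phase. Beside it stands a 16.9 kcal/mol barrier in electronic energy above the complex of the two partners at ωB97M-V/def2-TZVP//B3LYP-D3(BJ)/def2-SVP in the gas phase.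

At the saddle point, which has come further, C4-C5 or O7-C6? C4-C5 is further along than O7-C6 at the transition state. And across the whole stretch, do C4-C5 and O7-C6 change together or one after the other? Along the path C4-C5 changes before O7-C6. Where does each of them reach the midpoint of its change? C4-C5 reaches half of its change at 40% of the stretch of the path in which the bonds change, and O7-C6 reaches half of its change at 65% of that stretch. In the calculation, the path runs in one stage.

Once more C4-C5 and O7-C6: 99% into the stretch of the path in which the bonds change, the electronic energy at B3LYP-D3(BJ)/def2-SVP in the gas phase stands at 21.2 kcal/mol below the complex of the two partners; C4-C5 is 1.54 Å long (bond order 0.97), O7-C6 is 1.42 Å long (0.97). At 99% of that stretch the path is not yet at its end: the energy there lies 20.5 kcal/mol above the minimum at the product end of the path. The step has a reaction energy that comes to -41.7 kcal/mol in electronic energy between the minima at the two ends of the path at B3LYP-D3(BJ)/def2-SVP in the gas phase.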